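In `CO[C:1]1=[CH:5]CCC1=O`, C1 carries the methoxy group and is bonded to the ring carbonyl carbon, and it has no hydrogen. C5, its partner in the ring double bond, carries one hydrogen and is joined to a ring methylene. The ring of this molecule has five atoms. In `N#CC[C:8]#[N+:3][S-:6]`, C8 bears the cyanomethyl group, N3 stands between C8 and S6, and the drawing puts the formal positive charge on N3 and the formal negative charge on S6.

The two ends of this three-atom unit, C8 and S6, can add across C1-C5 in two ways. Path 1 is drawn as `N#CC[C:8]#[N+:3][S-:6].CO[C:1]1=[CH:5]CCC1=O>>CO[C@@:1]12C(=O)CC[C@@H:5]1[S:6][N:3]=[C:8]2CC#N`: C8-C1 and S6-C5 form, and C8 ends up on the methoxy-bearing carbon. Path 2 is drawn as `N#CC[C:8]#[N+:3][S-:6].CO[C:1]1=[CH:5]CCC1=O>>CO[C@:1]12C(=O)CC[C@H:5]1[C:8](CC#N)=[N:3][S:6]2`: C8-C5 and S6-C1 form, and S6 ends up on the methoxy-bearing carbon. Two new bonds form on each path, and C1-C5 drops to a single bond on each. C8-N3 is drawn as a triple bond in the reactant and as a double bond in either product. In both products, C1 and C5 belong to the old ring and also to a new ring that holds S6, N3 and C8.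

From these structures the forecaster reasoned that S6 would be the soft, nucleophilic end of the three-atom unit. The forecaster thought that the ring carbonyl would make C5 the electrophilic end of C1-C5, and it reasoned, mistakenly, that electron density fed by the methoxy group into C1 would leave C5 the clear site for such a terminus; in fact the methoxy group's π donation enriches C5 and works against the carbonyl. On the forecaster's reasoning, sulfur on C5 and C8 on C1 would be the natural pairing, and that pairing would be path 1. The forecaster judged that path 1 would carry a cost at C1. A carbon-carbon bond would have to form there at a centre flanked by the methoxy oxygen and the ring carbonyl. The forecaster reasoned that sulfur would tolerate C1 on path 2 better than carbon would, but that the electronic matching would be wrong there. The forecaster expected that the electronic preference would outweigh the cost on path 1 and that path 1 would have the lower barrier.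

Here the level is ωB97M-V/def2-TZVP//B3LYP-D3(BJ)/def2-SVP in the gas phase, energies are told in electronic energy and a barrier is measured from the separated molecules, save where something else is named. The blind forecast that path 1 would have the lower barrier does not hold: the barrier in electronic energy above the separated molecules at ωB97M-V/def2-TZVP//B3LYP-D3(BJ)/def2-SVP in the gas phase on path 1, 4.1 kcal/mol, and that on path 2, 4.7 kcal/mol, are about the same.

The two transition states can now be followed through the new bonds of each path. By bond order is meant the Wiberg bond order in the IAO basis, by charge the IAO charge, at B3LYP-D3(BJ)/def2-SVP. The transition state is early in both paths. C8-C1 stands at 30% of its change in bond order at the transition state of path 1, and S6-C5 stands at 37% of its change in bond order. For the other pairing of atoms, C8-C5 stands at 26% of its change in bond order at the transition state of path 2, and S6-C1 stands at 11% of its change in bond order.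

Set side by side, the barrier in electronic energy above the separated molecules at ωB97M-V/def2-TZVP//B3LYP-D3(BJ)/def2-SVP in the gas phase of path 2 and that of path 1 lie 0.6 kcal/mol apart, which counts as about the same. Path 1 and path 2 lie too close to name a winner.

The next question is where charge sits at the two transition states. For the carbon end of the three-atom unit, the charge on C8 at the transition state of path 1, 0.12 e, and that at the transition state of path 2, 0.10 e, are about the same. For the sulfur end, the charge on S6 at the transition state of path 2, -0.03 e, is more negative than that at the transition state of path 1, 0.06 e. The two ring carbons of the former double bond carry 0.11 e on C1 at the transition state of path 1 and -0.16 e on C5. On the other path the pair carries 0.17 e on C1 at the transition state of path 2 and -0.18 e on C5.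

The two products are a separate question from the transition states: the reaction energy in electronic energy between the separate, relaxed molecules of the two sides at ωB97M-V/def2-TZVP//B3LYP-D3(BJ)/def2-SVP in the gas phase on path 2, -53.2 kcal/mol, is lower than that on path 1, -50.2 kcal/mol. For the barriers once more, the barrier in electronic energy above the separated molecules at B3LYP-D3(BJ)/def2-SVP in the gas phase on path 2, -2.9 kcal/mol, is lower than that on path 1, -1.1 kcal/mol.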